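Student: When somebody quotes the barrier of this cycloaddition, which number do they mean?

Start with the structures as drawn. In `Br[c:2]1o[cH:8][cH:3][cH:7]1` the bromine sits on C2, next to the ring oxygen, and C8 on the other side of that oxygen bears a hydrogen. In `CO/[CH:5]=[CH:1]/C#N` the cyano group stands on C1 and the methoxy group on C5. The new bonds are C2-C1 and C8-C5, the reacting atoms form a ring of six atoms at the exo transition state, and the oxygen ends up as a bridge in `CO[C@@H]1[C@@H]2C=C[C@@](Br)(O2)[C@H]1C#N`.

The forecaster reasoned that the cyano group would activate the double bond, while the methoxy group was thought to blunt that activation by donating into it. It reasoned that the bromine would perturb the ring only slightly. The forecaster argued that the ring would be reluctant to give up its delocalization, so it expected a barrier above that of an open-chain diene. For the reaction energy it reasoned that the two new sigma bonds should outweigh the two pi bonds given up, but that the lost delocalization and the bridged skeleton would eat into the gain.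

Now a convention is needed: the level is ωB97M-V/def2-TZVP//B3LYP-D3(BJ)/def2-SVP in the gas phase and the energies are given in electronic energy, unless something else is named; a barrier is counted from the separated molecules. In that convention the saddle point has a barrier in electronic energy above the separated molecules at ωB97M-V/def2-TZVP//B3LYP-D3(BJ)/def2-SVP in the gas phase that comes to 28.5 kcal/mol. On the height of the climb, the blind forecast of 24.0 kcal/mol for the barrier in electronic energy above the separated molecules at ωB97M-V/def2-TZVP//B3LYP-D3(BJ)/def2-SVP in the gas phase lies 4.5 kcal/mol under the calculated value. The product side shows a -9.2 kcal/mol reaction energy in electronic energy between the separate, relaxed molecules of the two sides at ωB97M-V/def2-TZVP//B3LYP-D3(BJ)/def2-SVP in the gas phase. The blind forecast of -13.0 kcal/mol for the reaction energy in electronic energy between the separate, relaxed molecules of the two sides at ωB97M-V/def2-TZVP//B3LYP-D3(BJ)/def2-SVP in the gas phase lies 3.8 kcal/mol under the calculated value.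

Next, walk through the kinds of energy. With the zero-point energy included, going from electronic energy to electronic energy with zero-point energy at B3LYP-D3(BJ)/def2-SVP in the gas phase moves the barrier, counted from the separated molecules, by 0.7 kcal/mol, which counts as about the same. As for the enthalpy, going from electronic energy to enthalpy at B3LYP-D3(BJ)/def2-SVP in the gas phase moves the barrier, counted from the separated molecules, by 0.1 kcal/mol, which counts as about the same. The free energy is another matter: going from electronic energy to free energy (harmonic, 1 atm) at B3LYP-D3(BJ)/def2-SVP in the gas phase raises the barrier, counted from the separated molecules, by 14.2 kcal/mol. The treatment after Grimme lets the entropy of each vibration lie between that of a harmonic oscillator and that of a free rotor, closer to the rotor the softer the vibration, while zero-point energy and enthalpy stay harmonic. Treated that way, the same saddle point has a barrier in free energy (low modes after Grimme, 1 atm) above the separated molecules at ωB97M-V/def2-TZVP//B3LYP-D3(BJ)/def2-SVP in the gas phase that comes to 43.2 kcal/mol. Changing the standard state leaves a barrier in free energy (low modes after Grimme, 1 M) above the separated molecules at ωB97M-V/def2-TZVP//B3LYP-D3(BJ)/def2-SVP in the gas phase that comes to 41.3 kcal/mol.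

Finally, the starting point of the count. The two partners can form a complex, and from there the calculation finds a barrier in electronic energy above the complex of the two partners at ωB97M-V/def2-TZVP//B3LYP-D3(BJ)/def2-SVP in the gas phase that comes to 34.6 kcal/mol.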